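On the reactant side stand a conjugated diene, `C[C:6](=[CH2:3])[C:9](F)=[CH2:2]`, which bears a methyl group on one inner carbon and a fluorine on the other, and formaldehyde, `[CH2:4]=[O:7]`. The product `C[C:6]1=[C:9](F)[CH2:2][O:7][CH2:4][CH2:3]1` is a six-membered ring with one oxygen and one double bond. Two bonds form, C3-C4 and C2-O7. In the calculation, the reactant end of the path is one complex in which the two partners lie side by side.

Bond by bond, the Wiberg order (IAO basis, at B3LYP-D3(BJ)/def2-SVP) at the reactant end of the path, then at the transition state, then at the product end: C3-C4 0.00, 0.52, 1.00; C2-O7 0.01, 0.32, 0.98; C6-C9 1.05, 1.33, 1.79; C3-C6 1.86, 1.36, 1.01; C9-C2 1.84, 1.49, 1.00; C4-O7 1.99, 1.46, 0.96.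

C3 is the methylene end of the diene next to the methyl-bearing carbon, and C4 is the carbon of formaldehyde; C2 is the methylene end next to the fluorine-bearing carbon, and O7 is the carbonyl oxygen. By the computed orders, among the bonds that form or break the one furthest along at the transition state is C3-C4, which forms, at 52% of its change in bond order; the one least far along is C2-O7, which forms, at 31%. C3-C4 makes up 73% of the stretching of the two forming bonds in the transition state's imaginary mode (580i cm-1): the largest share.

Again reactant end, transition state, product end of the path: the labelled atoms' IAO charges, at B3LYP-D3(BJ)/def2-SVP, in e: C3 -0.29, -0.28, -0.25; C6 0.00, 0.04, -0.04; C9 0.28, 0.25, 0.24; C2 -0.35, -0.19, -0.05; C4 0.15, 0.04, -0.03; O7 -0.35, -0.45, -0.39.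

C4 and O7 are joined to each other as the carbonyl group of formaldehyde, and each of them is bonded to one methylene end of the diene in the ring. The calculation finds that among the labelled atoms C4 and O7 have become more negative on the way to the transition state, by 0.11 e and 0.10 e, more than any other. C2 is the atom of the diene that becomes the ring methylene group between O7 and the fluorine-bearing C9. On the diene side, on the way to the transition state C2 has become more positive by 0.16 e: the largest such shift among the labelled atoms.

Reactant end of the path, transition state, product end: in that order, the sum of the Wiberg orders of the changing bonds that end at one atom: C4 (C3-C4 and C4-O7): 1.99, 1.98, 1.96, all three within 0.10 of each other; O7 (C2-O7 and C4-O7): 2.00, 1.78, 1.94, the transition state's the lowest of the three; C2 (C2-O7 and C9-C2): 1.85, 1.81, 1.98, the transition state's neither the lowest nor the highest of the three by as much as 0.10.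

For the closure of the ring from the diene and formaldehyde the computed path has a barrier of 24.6 kcal/mol in electronic energy above the separated molecules at ωB97M-V/def2-TZVP//B3LYP-D3(BJ)/def2-SVP in the gas phase.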